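`C[c:2]1[cH:7][cH:8]c(=O)o[cH:5]1.FC(F)[C:4]#[CH:9]>>C[C:2]1=[CH:7][C@@H:8]2C(=O)O[C@H:5]1[C:4](C(F)F)=[CH:9]2`

`C[c:2]1[cH:7][cH:8]c(=O)o[cH:5]1.CC(C)(C)[C:4]#[CH:9]>>CC(C)(C)[C:4]1=[CH:9][C@@H:8]2C(=O)O[C@H:5]1[C:2](C)=[CH:7]2`

Read from left to right, both reactions drawn here are of one class: each is a Diels-Alder reaction of a 2-pyrone with an alkyne.

The single change between the two structures sits on C4: the difluoromethyl member carries a difluoromethyl group there, the tert-butyl member a tert-butyl group. Everything else in the drawing is shared. Both start from the same pyrone, a ring with a carbonyl next to the ring oxygen and a methyl group on C2. Its diene runs C5, C2, C7, C8, and C5 is bound to the ring oxygen. The alkyne is terminal: C9 carries a hydrogen, C4 the varied group. In both members two bonds form, C8-C9 and C5-C4, and no bond breaks as drawn. C8-C7 and C2-C5 drop to single bonds, C7-C2 rises to a double bond, and C9-C4 ends up as a double bond. Note for later: C4 is itself a reacting atom, one end of the new C5-C4 bond. Each product is a bicyclic lactone with C5 and C8 as bridgeheads, linked by three bridges: C2 and C7, C4 and C9, and the ester unit of carbonyl carbon and ring oxygen.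

The geometries come from the gas phase for both media; no lower barrier is named where the two lie within 1.0 kcal/mol; for either member a barrier is the height above the separated molecules; electronic energy and the level B3LYP-D3(BJ)/def2-SVP hold for every barrier here.

The barriers in the gas phase are 14.3 kcal/mol for the difluoromethyl member and 19.7 kcal/mol for the tert-butyl member; the difluoromethyl member's is the lower by 5.4 kcal/mol.

In a conductor-like polarizable continuum model of toluene the barrier is 15.2 kcal/mol for the difluoromethyl member and 20.2 kcal/mol for the tert-butyl member: the difluoromethyl member has the lower one, by 5.0 kcal/mol.

Going from the gas phase to the conductor-like model of toluene, the barrier of the difluoromethyl member moves by +0.9 kcal/mol, that of the tert-butyl member by +0.5 kcal/mol; taken as the tert-butyl member's barrier less the difluoromethyl member's, the gap is +5.4 kcal/mol in the gas phase and +5.0 kcal/mol in the conductor-like model of toluene, a move of 0.4 kcal/mol.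

Across 533 counted pairs of 315 reactions in this class, 0.7 kcal/mol is the median size of a barrier's move and 0.2 kcal/mol that of a gap's; eight of ten gaps move by 0.5 kcal/mol or less; among the 344 pairs with a called gap in the gas phase the order is the same in the conductor-like model of toluene for 320, the other way round for none and too close to call for 24; this pair is among those counted.

With a further pair of the class in view, what the gap is in the gas phase serves as the estimate in the conductor-like model of toluene, and 0.5 kcal/mol is what eight of ten keep within; a single barrier is another matter: its median move, 0.7 kcal/mol, is at least twice the gap's, 0.2 kcal/mol; these numbers leave aside how near the continuum model comes to the truth.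

Here the gap moves by 0.4 kcal/mol and so lies within the 0.5 kcal/mol that eight of ten keep; and the order stands: the lower barrier is the difluoromethyl member's in the gas phase and in the conductor-like model of toluene.

How often such an estimate holds was counted on some computed cases of the class; for further cases it may hold less often.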